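The step is drawn as `CC(C)C[C@H:8]([C:3]#[CH:2])[O:4][S:1]C>>CC(C)C[CH:8]=[C:3]=[CH:2][S@@:1](C)=[O:4]`, with an isobutyl group and one hydrogen on C8, the carbon that also bears O4, and a methyl group on S1, the sulfur joined to O4. As drawn, from left to right, this step is a [2,3]-sigmatropic rearrangement of a propargylic sulfenate to an allenyl sulfoxide. The reactant is a chain in which C8, a stereocentre as drawn, links the isobutyl group to two neighbours: the alkyne carbon C3 on one side and O4 on the other. The alkyne ends at C2, which carries one hydrogen, and the sulfur S1 has two single bonds, to O4 and to its methyl carbon. The product is an allene, with C3 at its centre between C8 and C2, and a sulfoxide at C2. C2-S1 is the new bond on this side, and C8-O4 is gone. C3-C8 rises to a double bond, O4-S1 rises to a double bond, and the triple bond C2-C3 is drawn double. S1 has three partners in the product, C2, O4 and the methyl carbon, and is drawn as a stereocentre; C3 bears no hydrogen. The geometries come from B3LYP-D3(BJ)/def2-SVP and stay the same at both levels; a reaction energy is the difference between the reactant and the product, each at its lowest located minimum; the comparison is of electronic energies in the gas phase. This step's reaction energy is -1.2 kcal/mol at M06-2X/def2-TZVP and -3.4 kcal/mol at ωB97M-V/def2-TZVP: a shift of -2.2 kcal/mol. For this class (138 counted steps), the median shift is -2.6 kcal/mol, with eight of ten between -3.4 kcal/mol and -1.9 kcal/mol; this step is among those counted and lies inside that span. On a further step of the class, take 2.6 kcal/mol off the value at M06-2X/def2-TZVP, and the result estimates that step's reaction energy at ωB97M-V/def2-TZVP, give or take 0.8 kcal/mol (how far that span reaches from its median); that margin is on the change of level alone. Worked on this step, -1.2 kcal/mol less 2.6 kcal/mol makes -3.8 kcal/mol, where ωB97M-V/def2-TZVP gives -3.4 kcal/mol; the two values lie 0.4 kcal/mol apart, inside the margin; if the 2.6 kcal/mol is left out, the gap comes to 2.2 kcal/mol.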